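The question is which bonds must be made and which lose order in `C/[N:5]=[N+:4](\C)[N-:9]C(=O)C(F)(F)F.CO[C:3]#[C:8]C>>CO[C:3]1=[C:8](C)[N:5](C)[N:4](C)[N:9]1C(=O)C(F)(F)F`, what each reacting atom carries, and what the calculation gives for the barrier of this step.

Two bonds have to be made, N5-C8 and N9-C3, while N5-N4 drops to a single bond and C8-C3 drops from a triple to a double bond. The step drawn here, read from left to right, is a 1,3-dipolar cycloaddition of an azimine to an alkyne. No bond of either molecule breaks as drawn.

The azimine `C/[N:5]=[N+:4](\C)[N-:9]C(=O)C(F)(F)F` is an open chain of three nitrogen atoms, N5, N4 and N9. N5 carries a methyl group and is double-bonded to N4. N4, the central atom, carries a second methyl group and the formal positive charge. N9, the other end of the chain, carries the formal negative charge and a trifluoroacetyl group, attached through its carbonyl carbon, whose neighbouring carbon holds three fluorine atoms. N4-N9 is drawn as a single bond on both sides of the arrow.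

The alkyne `C[C:8]#[C:3]OC` has its triple bond between C3 and C8. C3 carries a methoxy group through its oxygen, and C8 carries a methyl group. The drawing pairs the ends in one particular sense: N5, the end with the methyl group, is joined to C8, the carbon with the methyl group, and N9, the end with the trifluoroacetyl group, is joined to C3, the carbon with the methoxy group.

At the saddle point the reacting atoms form a ring of five atoms. The product `COC1=C(C)N(C)N(C)N1C(=O)C(F)(F)F` is a neutral five-membered ring of three nitrogen atoms and two carbon atoms, with each nitrogen bearing three single bonds and the formal charges gone.

The geometries come from B3LYP-D3(BJ)/def2-SVP; the barriers, electronic energies in the gas phase, count from the separated molecules. +6.4 kcal/mol: by so much this step's barrier moves from B3LYP-D3(BJ)/def2-SVP, 4.9 kcal/mol, to B3LYP-D3(BJ)/def2-TZVP, 11.3 kcal/mol. For that change the class's median is +5.2 kcal/mol over 255 steps computed alike; eight of ten lie between +3.7 kcal/mol and +6.3 kcal/mol; this step lies over the upper end of that span. The barrier at B3LYP-D3(BJ)/def2-SVP with the class's median added came within 1.5 kcal/mol of the barrier at B3LYP-D3(BJ)/def2-TZVP in eight of ten or more of these steps: allow for as much on a next step of the class. For this step too the sum came within the allowance: 10.1 kcal/mol, 1.2 kcal/mol from its barrier at B3LYP-D3(BJ)/def2-TZVP.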